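`CC[N+:2](=[CH2:4])[O-:5].C[C:1](C)=[S:8]`

Question: what is each molecule of this step, and which bonds between its labelled atoms are new or gone on the product side? The ring of atoms in which the bonds change holds C4, N2, O5, C1 and S8, and the step is drawn as `CC[N+:2](=[CH2:4])[O-:5].C[C:1](C)=[S:8]>>CC[N:2]1[CH2:4][S:8][C:1](C)(C)[O:5]1`. The step drawn here, read from left to right, is a 1,3-dipolar cycloaddition of a nitrone to a thiocarbonyl group. On the reactant side, the nitrone `[CH2:4]=[N+:2]([O-:5])CC` has an ethyl group and a formal positive charge on N2; a double bond joins N2 to the methylene carbon C4, and a single bond joins it to O5, which bears a formal negative charge. The other reactant, `C[C:1](C)=[S:8]`, has two methyl groups on C1, and a double bond joins C1 to S8. The product side holds one molecule, `CC[N:2]1[CH2:4][S:8][C:1](C)(C)[O:5]1`, a neutral ring. Two bonds are new: C4-S8 and O5-C1. The bond C4-N2 drops to a single bond, and S8-C1 drops to a single bond. The formal charges on N2 and O5 are gone. Everything here is at B3LYP-D3(BJ)/def2-SVP in the gas phase, the geometries and harmonic frequencies too; in this class two molecules become one; a reaction energy here is the product side's energy less the reactant side's, taken between the separate, relaxed molecules of the two sides. This step's reaction energy: -27.9 kcal/mol in electronic energy, -24.4 kcal/mol with zero-point energy; the correction is +3.5 kcal/mol. Every vibration keeps some energy even at absolute zero, its zero-point energy; where two molecules join, part of their translation and rotation turns into new vibrations, which add to the product side's zero-point energy. Whatever the class, over 22,029 computed steps in which two molecules become one, the largest with 28 non-hydrogen atoms, the median correction is +4.5 kcal/mol, four in five from +3.4 kcal/mol to +5.6 kcal/mol; for a similar step of a class not counted here: add 4.5 kcal/mol to its electronic reaction energy; margin 1.1 kcal/mol. That count is mostly of cycloadditions, though, and a whole class of any kind can lie outside its margin. In this class by itself 40 steps are counted: a median correction of +3.5 kcal/mol, with four in five from +2.9 kcal/mol to +4.0 kcal/mol; this step's own correction lies inside that range. For a further step of the class: add 3.5 kcal/mol to its electronic reaction energy to obtain the one with zero-point energy; margin 0.6 kcal/mol (how far that range reaches from its median); the margins told here describe the correction's spread, not the reaction energy's accuracy. For this step the count of molecules alone leads to -23.4 kcal/mol, the calculation to -24.4 kcal/mol: a gap of 1.0 kcal/mol, inside the count's margin of 1.1 kcal/mol. With the class's median, -27.9 kcal/mol plus 3.5 kcal/mol, the estimate for this step, -24.4 kcal/mol, meets the computed value to the tenth; of the two the class's rule lands nearer.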